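The bonds to be made in `C1CC1[N+:6](=[CH2:5])[O-:1].C[C:8]#[C:4]C=O>>C[C:8]1=[C:4](C=O)[CH2:5][N:6](C2CC2)[O:1]1` are C5-C4 and O1-C8. The step drawn here, read from left to right, is a 1,3-dipolar cycloaddition of a nitrone to an alkyne. The nitrone `[CH2:5]=[N+:6]([O-:1])C1CC1` carries a formal positive charge on N6 and a formal negative charge on O1. N6 is double-bonded to C5, a methylene end, and bears a cyclopropyl group as its third substituent. The alkyne `C[C:8]#[C:4]C=O` has a triple bond between C4 and C8, with an aldehyde group on C4 and a methyl group on C8. The new bond C5-C4 joins the methylene end of the nitrone to the alkyne carbon that carries the aldehyde group. The new bond O1-C8 joins the negatively charged oxygen to the alkyne carbon that carries the methyl group. C5-N6 drops to a single bond, and C4-C8 drops to a double bond. The product `C[C:8]1=[C:4](C=O)[CH2:5][N:6](C2CC2)[O:1]1` is a neutral molecule with a five-membered ring, in which C5 lies between N6 and C4, and O1 lies between N6 and C8. The geometries are those optimised in the gas phase, and a solvent model enters by single-point energies on them; every barrier here is an electronic energy at B3LYP-D3(BJ)/def2-SVP; every barrier is taken from the separated molecules. For this step a barrier of 5.1 kcal/mol in the gas phase stands beside one of 8.1 kcal/mol in a conductor-like polarizable continuum model of acetonitrile: the change of medium shifts the barrier by +3.0 kcal/mol. Among the steps counted for the class, 473 in all, eight of ten shifts lie from +2.3 kcal/mol to +5.1 kcal/mol, around a median of +3.8 kcal/mol; this step, itself counted, lies within that span. As for a further step of this class, the barrier in the conductor-like model of acetonitrile is estimated as the one in the gas phase plus 3.8 kcal/mol; that estimate has a margin of 1.5 kcal/mol, the farthest that the span runs from its median; the margin is on the shift alone, not on how true the continuum model is. This step's barrier by the rule is 5.1 kcal/mol plus 3.8 kcal/mol, which is 8.9 kcal/mol; the barrier computed in the conductor-like model of acetonitrile is 8.1 kcal/mol; the two lie 0.8 kcal/mol apart, inside the margin; had nothing been added, 3.0 kcal/mol would lie between the two.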